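I start with the drawing: `CO[C@@H:6]1[C:4](=O)[CH:8]=[C:5]1N(C)C(C)=O>>CO/[CH:6]=[C:5](\N(C)C(C)=O)[CH:8]=[C:4]=O`. I read the left side atom by atom. The ring holds four carbon atoms. C4 is the ketone carbon, doubly bonded to its oxygen. C6 is bonded to C4 and carries a methoxy group and one hydrogen. It is also the stereocentre. C8 is the other neighbour of C4 and carries one hydrogen. C5 is bonded to both C8 and C6, and C8 and C5 share the double bond of the ring. C5 also carries a nitrogen, and that nitrogen bears a methyl group and an acetyl group. That places the nitrogen substituent across the ring from the ketone carbon.

Now the right side. The ring is gone. C4 stands between C8 and its oxygen, and C4 and C6 are no longer bonded. C6 keeps its methoxy group and its hydrogen. C5 keeps its nitrogen.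

The step drawn here, read from left to right, is an electrocyclic ring opening of a cyclobutenone to a vinylketene.

I list what must change. C4-C6 breaks. C4-C8 rises to a double bond. C5-C6 rises to a double bond. C8-C5 drops to a single bond. The methoxy group, the nitrogen and the acetyl group appear in none of these changes.

Three things are open. Where along the path does the transition state lie? How high is it? And does the path run as one stage or as several?

To follow the atoms along the path I need two conventions. The bond orders are of Wiberg's kind, in the IAO basis and the charges are IAO charges. Unless something else is named, an energy here is an electronic energy at B3LYP-D3(BJ)/def2-SVP in the gas phase, and a barrier is counted from the minimum at the reactant end of the path.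

The bond to watch is C4-C6, the ring bond that has to go. I check its length and its bond order on the climb. At 24% of the stretch of the path in which the bonds change the electronic energy at B3LYP-D3(BJ)/def2-SVP in the gas phase is 12.7 kcal/mol above the minimum at the reactant end of the path, with C4-C6 at 1.73 Å (bond order 0.77).

Where along the stretch does the change in that ring bond reach its midway mark? C4-C6 is half changed at 55% of the stretch of the path in which the bonds change.

Now I look for the saddle point. Where does it lie? The transition state comes at 61% of that stretch. Does that place count as nearer the reactant side or the product side? Judged by how far the bond changes have come, the transition state is late.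

I settle the number of stages next. The path has a single stage.

Then the height. The step carries a 22.9 kcal/mol barrier in electronic energy above the minimum at the reactant end of the path at B3LYP-D3(BJ)/def2-SVP in the gas phase. Beside it stands a 26.6 kcal/mol barrier in electronic energy above the minimum at the reactant end of the path at ωB97M-V/def2-TZVP//B3LYP-D3(BJ)/def2-SVP in the gas phase.

I go back to the molecule at the top. What remains of the ring bond C4-C6 there? At 61% of the stretch of the path in which the bonds change the electronic energy at B3LYP-D3(BJ)/def2-SVP in the gas phase is 22.9 kcal/mol above the minimum at the reactant end of the path, with C4-C6 at 2.15 Å (bond order 0.36). The point at 61% of that stretch is not the path's end: its energy stands 18.0 kcal/mol above the minimum at the product end of the path. The step comes with a 4.9 kcal/mol reaction energy in electronic energy between the minima at the two ends of the path at B3LYP-D3(BJ)/def2-SVP in the gas phase.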